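`C/[N:8]=[CH:5]\[C:2](N)=[O:7]`

One new bond has to be made here, N8-O7, and nothing is cut outright. The starting material `C/[N:8]=[CH:5]\[C:2](N)=[O:7]` carries an imine nitrogen N8 with a methyl group, joined through C5 to the amide carbon C2, whose oxygen is O7. When N8-O7 forms, a ring of four atoms as drawn results in `C[n:8]1[o:7][c:2](N)[cH:5]1`. Along the way C5-N8 drops to a single bond, C2-C5 rises to a double bond, and C2-O7 drops to a single bond. At the saddle point the reacting atoms N8, C5, C2 and O7 form a ring of four atoms.

The saddle point and the minima on both sides of it were optimised at B3LYP-D3(BJ)/def2-SVP; every other level is a single point on those structures. What I want to know as a bench chemist is this: how high is the barrier, and how does the number differ when another level is named beside it?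

A convention is needed before any energy: unless something else is named, an energy here is an electronic energy at B3LYP-D3(BJ)/def2-SVP in the gas phase, and a barrier is counted from the minimum at the reactant end of the path.

The dispersion term comes up at once, and at B3LYP-D3(BJ)/def2-SVP, in electronic energy, the D3(BJ) dispersion term moves the barrier, counted from the minimum at the reactant end of the path, by 0.2 kcal/mol, which counts as about the same. Next in line is a different level with a different basis set: in electronic energy in the gas phase, the change from B3LYP-D3(BJ)/def2-SVP to M06-2X/def2-TZVP//B3LYP-D3(BJ)/def2-SVP raises the barrier, counted from the minimum at the reactant end of the path, by 2.6 kcal/mol. For the remaining level, in electronic energy in the gas phase, the change from B3LYP-D3(BJ)/def2-SVP to ωB97M-V/def2-TZVP//B3LYP-D3(BJ)/def2-SVP moves the barrier, counted from the minimum at the reactant end of the path, by 0.9 kcal/mol, which counts as about the same.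

Now the reaction energies, in that order of levels. At the geometry's own level the ring closure has a reaction energy in electronic energy between the minima at the two ends of the path at B3LYP-D3(BJ)/def2-SVP in the gas phase that comes to 71.4 kcal/mol. Leaving the dispersion term out, one finds a reaction energy in electronic energy between the minima at the two ends of the path at B3LYP/def2-SVP//B3LYP-D3(BJ)/def2-SVP in the gas phase that comes to 70.8 kcal/mol. The third entry is a reaction energy in electronic energy between the minima at the two ends of the path at M06-2X/def2-TZVP//B3LYP-D3(BJ)/def2-SVP in the gas phase that comes to 67.9 kcal/mol. The fourth is a reaction energy in electronic energy between the minima at the two ends of the path at ωB97M-V/def2-TZVP//B3LYP-D3(BJ)/def2-SVP in the gas phase that comes to 67.3 kcal/mol.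

That leaves the barriers themselves, side by side for this one ring closure: the barrier in electronic energy above the minimum at the reactant end of the path in the gas phase, always with the saddle point and the minima on both sides as optimised at B3LYP-D3(BJ)/def2-SVP, comes to 86.5 kcal/mol at B3LYP-D3(BJ)/def2-SVP, 86.3 kcal/mol at B3LYP/def2-SVP, 89.1 kcal/mol at M06-2X/def2-TZVP and 85.6 kcal/mol at ωB97M-V/def2-TZVP.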